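`Br[C:5]#[N+:7][O-:9].O=C1C=CC(=O)[CH:4]=[C:8]1F`

Notes on the bromonitrile oxide series, starting from what sits on the reacting atoms. One partner is the same throughout, `[O-:9][N+:7]#[C:5]Br`: C5 carries the bromine and is bonded to N7, and N7 carries O9. The other partner is a six-membered ring with two carbonyl groups, and its reacting double bond is C4-C8. C4 carries a hydrogen in every member. C8 carries the group that varies, directly on a reacting atom. Each of the two carbons also sits next to a ring carbonyl carbon.

The bond changes are shared by all four members. C5-C4 forms and O9-C8 forms, two new bonds, C5-N7 drops from a triple to a double bond, and C4-C8 drops to a single bond. The reacting atoms C4, C5, N7, O9 and C8 make a ring of five atoms at the transition state. As drawn, the product has a five-membered ring fused to the six-membered one, with the varied group still on C8 and the bromine still on C5.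

The four members are fluoro `O=C1C=CC(=O)[C:8](F)=[CH:4]1`, chloro `O=C1C=CC(=O)[C:8](Cl)=[CH:4]1`, acetyl `CC(=O)[C:8]1=[CH:4]C(=O)C=CC1=O` and bromo `O=C1C=CC(=O)[C:8](Br)=[CH:4]1`. In the fluoro, chloro and bromo members a halogen atom is bonded straight to C8. In the acetyl member C8 is bonded to the carbonyl carbon of a side chain that ends in a methyl group.

From the structures alone, the forecaster reasoned that the barrier would depend chiefly on how far the group would pull down the empty orbital of the ring partner and how easily O9 could reach C8. The forecaster argued that the acetyl group would withdraw electrons by conjugation right at C8. The forecaster expected the acetyl member to have the lowest barrier of the four. Each halogen was thought to withdraw inductively while also donating lone-pair density into the double bond. The forecaster judged that fluorine would be the strongest withdrawer of the three and the smallest group, and the forecaster expected the fluoro member to come next. Chlorine should be larger and a weaker withdrawer, and it should make the approach of oxygen to C8 harder. Bromine should be the largest and the weakest withdrawer, and the forecaster expected the bromo member to have the highest barrier of all.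

Now the barriers themselves. One convention for all the energies below: the level is ωB97M-V/def2-TZVP//B3LYP-D3(BJ)/def2-SVP in the gas phase and the energies are given in electronic energy, unless something else is named; a barrier is counted from the separated molecules. The blind forecast that the barriers would rise in the order the acetyl member, the fluoro member, the chloro member and the bromo member holds as far as the calculation tells them apart: in rising order of the barrier in electronic energy above the separated molecules at ωB97M-V/def2-TZVP//B3LYP-D3(BJ)/def2-SVP in the gas phase: the acetyl member, 3.3 kcal/mol; the bromo member, 7.9 kcal/mol, and the chloro member, 8.0 kcal/mol, and the fluoro member, 8.0 kcal/mol, about the same. Across the series the calculation gives a range of 4.7 kcal/mol between the lowest and the highest value of the barrier in electronic energy above the separated molecules at ωB97M-V/def2-TZVP//B3LYP-D3(BJ)/def2-SVP in the gas phase in the series.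

Which other quantity moves from member to member? The reaction energy comes up next. In rising order of the reaction energy in electronic energy between the separate, relaxed molecules of the two sides at ωB97M-V/def2-TZVP//B3LYP-D3(BJ)/def2-SVP in the gas phase: the fluoro member, -53.9 kcal/mol; the acetyl member, -50.8 kcal/mol; the chloro member, -48.6 kcal/mol, and the bromo member, -48.4 kcal/mol, about the same.

Now the geometry at the saddle points, looking at the two forming bonds one member at a time. The optimised structures have C5-C4 at 2.20 Å and O9-C8 at 2.34 Å at the transition state of the fluoro member, and C5-C4 at 2.16 Å and O9-C8 at 2.39 Å at the transition state of the chloro member. Beside these stand C5-C4 at 2.17 Å and O9-C8 at 2.37 Å at the transition state of the acetyl member, and C5-C4 at 2.15 Å and O9-C8 at 2.39 Å at the transition state of the bromo member.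

How far have the bonds come at those points? A definition for later reading: bond orders are Wiberg bond orders in the IAO basis, at B3LYP-D3(BJ)/def2-SVP. On average the two forming bonds stand at 24% of their change in bond order at the transition state of the fluoro member, and on average the two forming bonds stand at 25% of their change in bond order at the transition state of the chloro member. On average the two forming bonds stand at 24% of their change in bond order at the transition state of the acetyl member, and on average the two forming bonds stand at 25% of their change in bond order at the transition state of the bromo member. For the place on the path, the transition state is early in all four members.

How evenly do the two bonds change? The calculation has a synchronicity of 0.79 at the transition state of the fluoro member and a synchronicity of 0.74 at the transition state of the chloro member. Next to these come a synchronicity of 0.75 at the transition state of the acetyl member and a synchronicity of 0.73 at the transition state of the bromo member.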